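`Cl[C:3](=[CH2:8])[CH:2]=[O:1].C1C[CH:7]=[CH:4]1>>Cl[C:3]1=[CH:2][O:1][C@@H:7]2CC[C@@H:4]2[CH2:8]1`

`CC[C:3](=[CH2:8])[CH:2]=[O:1].C1C[CH:7]=[CH:4]1>>CC[C:3]1=[CH:2][O:1][C@@H:7]2CC[C@@H:4]2[CH2:8]1`

Taken from left to right as drawn, the one reaction is a hetero-Diels-Alder reaction of a heterodiene with an alkene and so is the other.

Same in the chloro member and the ethyl member: the left-hand side is two separate molecules. One is cyclobutene, with its double bond between C4 and C7. The other is an open chain, O1, C2, C3, C8, with double bonds at C2-O1 and C8-C3; C2 is the aldehyde carbon and C8 a terminal methylene carbon. The right-hand side is one molecule: a six-membered ring of O1, C2, C3, C8, C4 and C7, fused along C4-C7 to the four-membered ring that came from cyclobutene. Two bonds form, C8-C4 and O1-C7, and neither exists on the left. The double bonds at C8-C3, C2-O1 and C4-C7 are gone: each drops to a single bond. C3-C2 rises to a double bond.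

One group changes: a chlorine atom on C3 in the chloro member, an ethyl group on C3 in the ethyl member. On the left-hand side it stands on the inner chain carbon C3, an atom whose bonds change, double-bonded to C8. On the right-hand side it stands on that same C3, now a ring atom double-bonded to C2 and next to C8, which carries the new bond to C4.

The four reaction energies are computed at B3LYP-D3(BJ)/def2-SVP for the gas phase; structures are not part of the comparison: reactants and products are those of B3LYP-D3(BJ)/def2-SVP, and so are the harmonic frequencies; both reaction energies are defined alike: the difference between the separate, relaxed molecules of the two sides, with the left-hand side subtracted; reaction energies are ranked with their signs, the more negative being the lower, and not ranked at 1.0 kcal/mol or less apart; in the free energies the temperature is 298.15 K and each molecule is an ideal gas at 1 atm; two molecules end as one in both reactions: translation and rotation are given up for vibration, a loss of entropy that the free energy counts and the electronic energy does not.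

The reaction energies in electronic energy are -38.0 kcal/mol (the chloro member) and -34.5 kcal/mol (the ethyl member); the difference comes to 3.5 kcal/mol, and the lower value belongs to the chloro member.

In free energy the reaction energy of the chloro member is -19.3 kcal/mol and that of the ethyl member -16.6 kcal/mol; the two differ by 2.7 kcal/mol, with the chloro member the lower.

The difference, the ethyl member's reaction energy less the chloro member's, is what a formal exchange would cost or give: the ethyl member's reaction forwards together with the chloro member's backwards.

Between electronic energy and free energy the shifts in reaction energy are +18.7 kcal/mol for the chloro member, +17.9 kcal/mol for the ethyl member; with its sign, the difference is +3.5 kcal/mol before and +2.7 kcal/mol after the change, 0.8 kcal/mol apart.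

The count for this class covers 112 pairs built from 141 reactions: this change of the kind of energy shifts a reaction energy by 19.0 kcal/mol and the difference within a pair by 0.2 kcal/mol, median sizes; in eight pairs out of ten the difference changes by at most 0.4 kcal/mol; for the 76 pairs that can be ranked in electronic energy, the ranking in free energy is the same in 69, reversed in none and too close to call in 7; that count includes this pair.

Looking ahead to the next pair of this class, take the difference in free energy to be its value in electronic energy: within 0.4 kcal/mol of that value eight times out of ten; the ranking is kept in 69 of 76 ranked pairs; one reaction energy alone shifts by 19.0 kcal/mol in the median, at least double the 0.2 kcal/mol of a difference; agreement between the two settings is counted; the accuracy of the harmonic treatment is a separate matter.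

The rule, applied to this pair, misses by 0.8 kcal/mol, outside the 0.4 kcal/mol allowed; the ranking is the same both times: the chloro member lies lower in electronic energy and in free energy.

How often such an estimate holds was counted on some computed cases of the class; for further cases it may hold less often.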